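The non-hydrogen atoms of the bonds to be made and broken carry their labels in `CCC(N)(N)[CH:4](O)[OH:6]>>CCC(N)(N)[C:4](O)=[O:6].[H][H]`. A hydrogen-hydrogen bond forms, a carbon-hydrogen bond breaks, a hydrogen-oxygen bond breaks and a carbon-oxygen single bond becomes a double bond: this pattern the step shares with the other members of its class, steps that start from one molecule, all from two public data sets, all recomputed alike. Of a structure only the changing bonds, and which of them have an atom in common, decide on membership; 9 non-hydrogen atoms is the largest member's size. Between the named atoms, H6-H4 forms, C4-H4 breaks and O6-H6 breaks, while C4-O6 rises to a double bond. The reactant `CCC(N)(N)[CH:4](O)[OH:6]` is an open-chain geminal diol, and no atom in the drawing carries a formal charge. Its carbon C4 has four substituents: the hydroxyl oxygen O6, a second hydroxyl group, the hydrogen H4 and a neighbouring carbon. That neighbouring carbon bears two amino groups and an ethyl group, and it has no hydrogen of its own. H4 is the only hydrogen on C4. O6 is bonded to C4 and to H6, which is a hydroxyl hydrogen, whereas H4 is bonded directly to carbon. H6 and H4 start on adjacent atoms, O6 and C4. At the transition state the reacting atoms C4, O6, H6 and H4 form a ring of four atoms. Two molecules result: `[H][H]`, molecular hydrogen built from H6 and H4, and the carboxylic acid `CCC(N)(N)[C:4](=[O:6])O`, in which C4 bears the double-bonded O6 and one hydroxyl group. Counted from the minimum at the reactant end of the path: electronic energies, gas phase, geometries from B3LYP-D3(BJ)/def2-SVP throughout. At B3LYP/def2-SVP this step's barrier is 78.6 kcal/mol, at B3LYP-D3(BJ)/def2-SVP 78.2 kcal/mol: a move by -0.4 kcal/mol. The 106 steps of its class computed alike show -0.5 kcal/mol in the median for that change, eight of ten between -1.0 kcal/mol and -0.3 kcal/mol: this step lies inside that span. In the median the class hardly moves, by -0.5 kcal/mol: what matters is the allowance; for a next step computed alike expect the barrier at B3LYP-D3(BJ)/def2-SVP within 0.5 kcal/mol of its barrier at B3LYP/def2-SVP plus the class's median: the sum lay that near in eight of ten or more of the steps counted. With nothing added this step's barriers at B3LYP/def2-SVP and at B3LYP-D3(BJ)/def2-SVP lie 0.4 kcal/mol apart; once the median is added the distance is 0.1 kcal/mol (the sum: 78.1 kcal/mol): within the allowance. This step belongs to the 106 steps counted.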